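Study notes on one step. Start at the reacting atoms of `CCC(=O)[C:8]1=[C:9](C)[N:6](C)[C:1](=[O:4])[C:3]1=[O:2]`. The five-membered ring runs C8, C9, N6, C1, C3 and back to C8. C8 carries a propanoyl group, with its ketone carbonyl bonded directly to the ring, and C8 is double-bonded to C9. C9 carries a methyl group and is bonded to N6. N6 carries a methyl group of its own. C1 is a carbonyl carbon with O4 on it, and it sits between N6 and C3. C3 is another carbonyl carbon with O2 on it, and it sits between C1 and C8. The two ring carbonyls are neighbours, and the ring nitrogen is attached to one of them. None of the five ring atoms has a hydrogen.

The reaction as drawn: `CCC(=O)[C:8]1=[C:9](C)[N:6](C)[C:1](=[O:4])[C:3]1=[O:2]>>CCC(=O)[C:8](/[C:9](C)=[N:6]/C)=[C:3]=[O:2].[C-:1]#[O+:4]`.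

The step drawn here, read from left to right, is a loss of carbon monoxide from a pyrrole-2,3-dione to an imidoylketene.

Now read the two sides against each other. The ring opens, and C1 leaves it with O4 attached. Two bonds break: N6-C1 and C1-C3. Both are bonds to C1, so C1 ends up bonded to O4 alone, as `[C-:1]#[O+:4]`, and C1-O4 rises to a triple bond. No new bond forms between atoms that were apart in the drawing. The remaining changes are changes of bond order along the open chain O2, C3, C8, C9, N6. N6-C9 rises to a double bond, which gives the imine end of `CCC(=O)[C:8](=[C:3]=[O:2])/[C:9](C)=[N:6]/C`, with one methyl group still on N6 and the other still on C9. C8-C9 drops to a single bond. C3-C8 rises to a double bond, and with O2 still on C3 this gives the ketene end. C3-O2 is drawn double on both sides. C8 keeps its propanoyl group throughout, so in the product that group sits on the ketene carbon C8, which is also bonded to C9 of the imine.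

A bond's progress is the share made of its change in Wiberg bond order from end to end of the path; the energies, electronic, in the gas phase, at B3LYP-D3(BJ)/def2-SVP, count from the minimum at the reactant end of the path. The barrier comes to 50.5 kcal/mol, the reaction energy to +41.1 kcal/mol. The saddle point in numbers: N6-C1 2.14 Å (bond order 0.28) and C1-C3 2.36 Å (bond order 0.19). There the two breaking bonds have come 78% of their way on the mean; in its class, 182 steps computed alike, the median is 74% and eight of ten lie between 71% and 77%: this step lies at the upper edge of that span, within a point of its end. Cut in two at their median reaction energy, +37.8 kcal/mol, these steps part so: the less uphill half has its saddle points at a median of 73%, the other half at 75%: in this class the bonds have come less far at the saddle points of the less uphill steps; this step is of the more uphill half. Three classes computed alike, in the order of their median reaction energies, each with that median and with the median of how far the bonds have come at its saddle points: 84 steps of the kind a gas-phase insertion of a singlet carbene into the O-H bond of a single alcohol molecule: -62.1 kcal/mol, 50%; 195 steps of the kind a rearrangement of an isocyanide to a nitrile: -19.3 kcal/mol, 61%; this step's own class, 182 steps: +37.8 kcal/mol, 74%. A next step of this step's class has 3 points to allow for around the class's median: eight of ten or more of its steps keep within that; less far the less uphill that next step is. On the same geometries the more reliable ωB97M-V/def2-TZVP gives this step a barrier of 46.1 kcal/mol and a reaction energy of +31.6 kcal/mol. At ωB97M-V/def2-TZVP the median reaction energy for this step's class would be about +29 kcal/mol in place of +37.8 kcal/mol.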